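Look at the drawing with me: `Br[c:7]1o[cH:5][cH:6][cH:8]1.O=C1C=CC(=O)[CH:9]=[C:4]1Cl>>O=C1C=CC(=O)[C@H:9]2[C@@H:5]3O[C@@:7](Br)([CH:8]=[CH:6]3)[C@@:4]12Cl`. What sits on the reacting atoms? C7 carries the bromine and stands next to the ring oxygen. C5 stands next to that same oxygen and carries a hydrogen. On the other molecule, C4 carries the chlorine and C9 carries a hydrogen, and each of the two has a carbonyl carbon as a ring neighbour.

As drawn, from left to right, this step is a Diels-Alder reaction. Which bonds change? C7-C4 forms and C5-C9 forms, two new bonds. C8-C6 rises to a double bond. C7-C8 drops to a single bond, C6-C5 drops to a single bond, and C4-C9 drops to a single bond. The saddle point between the two ends is endo, and its reacting atoms form a ring of six atoms.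

Now the question for today: how high is the barrier of this step? One saddle point can carry several numbers, all correct, so which one does a speaker mean? Let us settle the convention first: unless something else is named, an energy here is an electronic energy at ωB97M-V/def2-TZVP on geometries from B3LYP-D3(BJ)/def2-SVP in the gas phase and a barrier is counted from the separated molecules.

Start with the bare electronic energy, where the calculation gives a barrier that comes to 17.5 kcal/mol above the separated molecules, in electronic energy at ωB97M-V/def2-TZVP//B3LYP-D3(BJ)/def2-SVP in the gas phase. Bring in the zero-point energy, and what do you see? The step then has a barrier that comes to 18.4 kcal/mol above the separated molecules, in electronic energy with zero-point energy at ωB97M-V/def2-TZVP//B3LYP-D3(BJ)/def2-SVP in the gas phase. Now take enthalpy: the same saddle point shows a barrier that comes to 17.9 kcal/mol above the separated molecules, in enthalpy at ωB97M-V/def2-TZVP//B3LYP-D3(BJ)/def2-SVP in the gas phase.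

What about free energy? The free energy of activation is the free-energy difference between the transition state and the reactants at a given temperature and standard state, the quantity that fixes the rate constant in transition-state theory. For this saddle point the calculation finds a barrier that comes to 32.4 kcal/mol above the separated molecules, in free energy (harmonic, 1 atm) at ωB97M-V/def2-TZVP//B3LYP-D3(BJ)/def2-SVP in the gas phase. And the treatment of the low modes? Handled after Grimme, they give a barrier that comes to 32.9 kcal/mol above the separated molecules, in free energy (low modes after Grimme, 1 atm) at ωB97M-V/def2-TZVP//B3LYP-D3(BJ)/def2-SVP in the gas phase.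

The final choice for you to look at is the standard state. With harmonic modes the step has a barrier that comes to 30.5 kcal/mol above the separated molecules, in free energy (harmonic, 1 M) at ωB97M-V/def2-TZVP//B3LYP-D3(BJ)/def2-SVP in the gas phase. With the low modes after Grimme it has a barrier that comes to 31.1 kcal/mol above the separated molecules, in free energy (low modes after Grimme, 1 M) at ωB97M-V/def2-TZVP//B3LYP-D3(BJ)/def2-SVP in the gas phase.

Where does the step lead, once you are past the saddle point? The step has a reaction energy that comes to 5.1 kcal/mol between the minima at the two ends of the path, in electronic energy at B3LYP-D3(BJ)/def2-SVP in the gas phase. The same path has a reaction energy that comes to -3.5 kcal/mol between the minima at the two ends of the path, in electronic energy at ωB97M-V/def2-TZVP//B3LYP-D3(BJ)/def2-SVP in the gas phase.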